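`CC(C)(C)[N:3](C)[CH3:4]`

Student: What does the group on N3 do to the barrier when a hydrogen moves from a methyl carbon to the nitrogen next to it?

Let us begin with what the drawings tell us. The step for the tert-butyl member is `CC(C)(C)[N:3](C)[CH3:4]>>CC(C)(C)[N@@H+:3](C)[CH2-:4]`, and for the 1-aminovinyl member it is `C=C(N)[N:3](C)[CH3:4]>>C=C(N)[N@H+:3](C)[CH2-:4]`. In each, H4 starts on the methyl carbon C4, and C4 is bonded to N3. The bond C4-H4 breaks and the bond N3-H4 forms. The product is drawn with a positive formal charge on N3 and a negative one on C4. Apart from the reacting methyl group, N3 carries a second methyl group and the group that varies. The change therefore sits directly on an atom that receives a new bond. In one reactant, `CN(C)C(C)(C)C`, that group is a saturated carbon with three methyl groups. In the other, `C=C(N)N(C)C`, it is a vinyl carbon that also bears an amino group.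

A forecaster who saw only the structures reasoned that the lone pair on the nitrogen of the 1-aminovinyl member would be shared with the neighbouring double bond. It reasoned that this sharing should stabilise the reactant, and that it would have to be given up on the way to the product. The forecaster thought the lone pair of the tert-butyl member would be localised and would give up nothing of the kind. It therefore expected the tert-butyl member to have the lower barrier, with a certain gap between the two.

A word on conventions: unless something else is named, an energy here is an electronic energy at ωB97M-V/def2-TZVP on geometries from B3LYP-D3(BJ)/def2-SVP in the gas phase, and a barrier is counted from the minimum at the reactant end of the path. On the ordering, the blind forecast that the tert-butyl member would have the lower barrier holds: the barrier in electronic energy above the minimum at the reactant end of the path at ωB97M-V/def2-TZVP//B3LYP-D3(BJ)/def2-SVP in the gas phase for the tert-butyl member, 76.1 kcal/mol, is lower than that for the 1-aminovinyl member, 84.1 kcal/mol. The blind forecast of 4.0 kcal/mol for the gap by which the tert-butyl member would lie below the other, both barriers taken in electronic energy above the minimum at the reactant end of the path at ωB97M-V/def2-TZVP//B3LYP-D3(BJ)/def2-SVP in the gas phase, came out 4.0 kcal/mol too small. Set side by side, the barrier in electronic energy above the minimum at the reactant end of the path at ωB97M-V/def2-TZVP//B3LYP-D3(BJ)/def2-SVP in the gas phase of the 1-aminovinyl member lies 8.0 kcal/mol above that of the tert-butyl member.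

Now to the transition states themselves. For what comes next, by bond order is meant the Wiberg bond order in the IAO basis, by charge the IAO charge, at B3LYP-D3(BJ)/def2-SVP. In the calculation, the transition state is late in both members. The bond to ask about next is the one that breaks. Here C4-H4 stands at 65% of its change in bond order at the transition state of the tert-butyl member, while C4-H4 stands at 70% of its change in bond order at the transition state of the 1-aminovinyl member. The varied group stands on the nitrogen, where the calculation finds -0.19 e on N3 at the transition state of the tert-butyl member and -0.17 e on N3 at the transition state of the 1-aminovinyl member. For the remaining quantities, the two members are about the same in the share of its change in bond order that N3-H4 has made, the charge on C4 and the charge on H4, all at the transition state. As to where the step ends, the reaction energy in electronic energy between the minima at the two ends of the path at ωB97M-V/def2-TZVP//B3LYP-D3(BJ)/def2-SVP in the gas phase for the tert-butyl member, 58.0 kcal/mol, is lower than that for the 1-aminovinyl member, 69.4 kcal/mol. On the geometry's own level the tert-butyl member has a barrier of 77.4 kcal/mol in electronic energy above the minimum at the reactant end of the path at B3LYP-D3(BJ)/def2-SVP in the gas phase for the tert-butyl member. The 1-aminovinyl member has a barrier of 86.1 kcal/mol in electronic energy above the minimum at the reactant end of the path at B3LYP-D3(BJ)/def2-SVP in the gas phase for the 1-aminovinyl member.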